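The reaction as drawn is `C=CC[N+:1](=[CH2:4])[O-:2].COC[C:5]#[CH:3]>>C=CC[N:1]1[CH2:4][CH:3]=[C:5](COC)[O:2]1`. As drawn, from left to right, this step is a 1,3-dipolar cycloaddition of a nitrone to an alkyne. In the nitrone `C=CC[N+:1](=[CH2:4])[O-:2]`, N1 carries a formal positive charge and three groups: an allyl group, the oxygen O2 with a formal negative charge, and the methylene carbon C4, joined to N1 by a double bond. C4 carries two hydrogens and no other substituent. The allyl group is attached to N1 through its saturated methylene carbon, and its own carbon-carbon double bond lies outside the set of reacting atoms. In the alkyne `[CH:3]#[C:5]COC`, the triple bond C3-C5 stands at the end of the chain: C3 carries one hydrogen, and C5 carries the methoxymethyl group, whose ether oxygen lies two bonds from C5. Each molecule therefore has two distinct reacting ends. The reaction as drawn joins the methylene end of the nitrone to the hydrogen-bearing end of the alkyne, and the nitrone oxygen to the substituted end. Two bonds form: C4-C3 and O2-C5. In the same step, C4-N1 drops to a single bond and C3-C5 drops to a double bond. N1-O2 is drawn as a single bond on both sides of the reaction. At the saddle point, the reacting atoms N1, C4, C3, C5 and O2 form a ring of five atoms. The product `C=CC[N:1]1[CH2:4][CH:3]=[C:5](COC)[O:2]1` holds a new ring closed by the two new bonds, and the formal charges on N1 and O2 are gone. In this ring, N1 bears the allyl group, C4 two hydrogens, C3 one hydrogen and C5 the methoxymethyl group, and C3-C5 is the ring's double bond. Counted from the separated molecules; in this class two molecules meet at the saddle point; all at B3LYP-D3(BJ)/def2-SVP, geometries and harmonic frequencies too, as ideal gases at 298.15 K and 1 atm each. Added here are the changes in zero-point energy and thermal enthalpy and the entropy term, which is minus the temperature times the change in entropy. The barrier goes from 5.7 kcal/mol in electronic energy to 19.0 kcal/mol in free energy: by +13.3 kcal/mol. By itself the entropy term is +12.7 kcal/mol: two molecules that moved freely are one unit at the saddle point, and that motion is now vibration. In the 201 reactions counted for this class the median correction is +13.1 kcal/mol, four in five from +12.0 kcal/mol to +14.2 kcal/mol; here it lies inside that range. Among these reactions a correction of +13.1 kcal/mol brought the electronic barrier to the one in free energy, within a margin of 1.1 kcal/mol, in at least four cases in five. This reaction's own sum, 18.8 kcal/mol, misses the computed 19.0 kcal/mol by 0.2 kcal/mol: inside the margin.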